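The bonds to be made and broken can be read from the labels of the reaction as drawn: `CC(=O)[CH:9]=[N+:8]=[N-:5].C[C:1](C1CC1)=[S:6]>>CC(=O)[C@H:9]1[N:8]=[N:5][C@@:1](C)(C2CC2)[S:6]1`. As drawn, from left to right, this step is a 1,3-dipolar cycloaddition of a diazo compound to a thiocarbonyl group. Two bonds have to be made: C9-S6 and N5-C1. No bond has to be broken outright, and no atom leaves either molecule. C9-N8 drops to a single bond, and S6-C1 drops to a single bond. N8-N5 is drawn as a double bond on both sides of the arrow.

The left-hand molecule, `CC(=O)[CH:9]=[N+:8]=[N-:5]`, is a diazo ketone. C9 bears one hydrogen and an acetyl group, and it is double-bonded to N8. N8 carries the formal positive charge, and N5, the end atom of the chain, carries the formal negative charge. The carbonyl of the acetyl group takes no part in the bond changes and is drawn unchanged in the product.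

The right-hand molecule, `C[C:1](=[S:6])C1CC1`, is a thioketone. C1 bears a methyl group and a cyclopropyl group, and S6 is the sulfur double-bonded to it. The cyclopropyl group also stays as drawn.

The carbon end of the diazo chain, C9, takes the sulfur S6, and the nitrogen end, N5, takes the carbon C1. The product, `CC(=O)[C@H:9]1[N:8]=[N:5][C@@:1](C)(C2CC2)[S:6]1`, has a new five-membered ring of C9, N8, N5, C1 and S6, and no formal charge remains. C9 now bears its hydrogen, the acetyl group, N8 and S6, while C1 bears the methyl group, the cyclopropyl group, N5 and S6. Both are drawn with a defined configuration.

On geometries from B3LYP-D3(BJ)/def2-SVP throughout: electronic energies in the gas phase, with barriers from the separated molecules. At B3LYP/def2-SVP this step's barrier is 16.5 kcal/mol, at B3LYP-D3(BJ)/def2-SVP 7.3 kcal/mol: a move by -9.2 kcal/mol. Among the 30 steps of its class computed alike the median move is -7.7 kcal/mol; between -9.2 kcal/mol and -6.3 kcal/mol lie eight of ten: this step lies at the lower edge of that span. Add the class's median to a barrier at B3LYP/def2-SVP: in eight of ten or more of these steps the sum lay within 1.5 kcal/mol of the barrier at B3LYP-D3(BJ)/def2-SVP; on a next step of the class allow for as much. For this step the sum is 8.8 kcal/mol and the barrier at B3LYP-D3(BJ)/def2-SVP 7.3 kcal/mol: 1.5 kcal/mol apart, within the allowance; taken as it is, the barrier at B3LYP/def2-SVP misses that at B3LYP-D3(BJ)/def2-SVP by 9.2 kcal/mol; this step is itself among the 30 steps counted.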